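On the reacting atoms, as drawn in `C[C@H:3]([OH:2])[CH:4](O)[OH:8]>>C[C@@H:3]([OH:8])[CH:4](O)[OH:2]`, C3 bears a methyl group, a hydrogen and the hydroxyl group of O2, and its neighbour C4 bears a hydrogen and two hydroxyl groups, the one of O8 and an unlabelled one. This step is classed by the bonds that change in it: two carbon-oxygen bonds form and two carbon-oxygen bonds break; the other members are steps that start from one molecule, taken from two public data sets and computed anew, that share this pattern. The class takes in which changing bonds share an atom and leaves out all else in a structure; in size the members go up to 9 non-hydrogen atoms. The reactant is an open chain of three carbons with no charge, no ring and no multiple bond; C4 is one end of the chain, the methyl carbon is the other, and C3 between them is the one stereocentre. The two labelled oxygens swap carbons. O2 leaves C3 for C4: C3-O2 breaks and C4-O2 forms. O8 goes the other way: C4-O8 breaks and C3-O8 forms. At the saddle point C3, C4, O2 and O8 form a ring of four atoms. The product `C[C@@H:3]([OH:8])[CH:4](O)[OH:2]` has O8 as the hydroxyl oxygen on C3 and O2 beside the unlabelled hydroxyl group on C4, and its stereo mark at C3 is the opposite of the reactant's, with the neighbours written in the same order. As plain structures, reactant and product are mirror images. The geometries come from B3LYP-D3(BJ)/def2-SVP; the barriers, electronic energies in the gas phase, count from the minimum at the reactant end of the path. 88.7 kcal/mol at B3LYP/def2-SVP, 88.3 kcal/mol at B3LYP-D3(BJ)/def2-SVP: this step's barrier moves by -0.4 kcal/mol between the two. The class's own record, 127 steps computed alike: a median move of -0.3 kcal/mol, eight of ten from -0.6 kcal/mol to 0.0 kcal/mol: this step lies inside that span. The class's median move is small, -0.3 kcal/mol, so it is the allowance that counts; what carries over to a next step computed alike is the barrier at B3LYP/def2-SVP plus the class's median, with an allowance of 0.3 kcal/mol, as an estimate of the barrier at B3LYP-D3(BJ)/def2-SVP: of the steps counted, eight of ten or more bear that out. With nothing added this step's barriers at B3LYP/def2-SVP and at B3LYP-D3(BJ)/def2-SVP lie 0.4 kcal/mol apart; with the median added the sum reads 88.4 kcal/mol and misses by 0.1 kcal/mol: within the allowance. This step is one of the 127 steps counted.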